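`O=[C:8]=[CH:4]Cl.CC(C)[CH:7]=[O:5]>>CC(C)[C@H:7]1[C@@H:4](Cl)[C:8](=O)[O:5]1`

`O=[C:8]=[CH:4]F.CC(C)[CH:7]=[O:5]>>CC(C)[C@H:7]1[C@@H:4](F)[C:8](=O)[O:5]1`

The pair shown is made of two reactions of a single class: from left to right as drawn, a [2+2] cycloaddition of a ketene with a carbonyl compound to a beta-lactone each time.

Same in both: the aldehyde `CC(C)[CH:7]=[O:5]` stands on the left-hand side, with C7 and O5 as its carbonyl carbon and oxygen. Beside it stands a ketene, with C4 and C8 joined by a double bond: `O=[C:8]=[CH:4]Cl` in the chloro member, `O=[C:8]=[CH:4]F` in the fluoro member. The right-hand side is a single molecule with a four-membered ring: `CC(C)[C@@H:7]1[O:5][C:8](=O)[C@@H:4]1Cl` for the chloro member, `CC(C)[C@@H:7]1[O:5][C:8](=O)[C@@H:4]1F` for the fluoro member. That ring runs C4, C7, O5, C8. Two bonds are new on the right: C4-C7 forms and C8-O5 forms. C4-C8 drops to a single bond, and C7-O5 drops to a single bond. The one group changed is the halogen: chlorine in the chloro member, fluorine in the fluoro member. On both sides it sits directly on C4, an atom whose bonds change.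

One definition serves both members: right-hand side less left-hand side, taken between the separate, relaxed molecules of the two sides; lower means further towards the negative; at 1.0 kcal/mol or less apart, two reaction energies are too close to call; the four reaction energies are electronic energies, computed at B3LYP-D3(BJ)/def2-SVP; the four numbers rest on the structures optimised in the gas phase.

The reaction energies in the gas phase are -38.4 kcal/mol (the chloro member) and -45.3 kcal/mol (the fluoro member): a difference of 6.9 kcal/mol, and the fluoro member lies lower.

In a conductor-like polarizable continuum model of toluene, -38.5 kcal/mol is computed as the reaction energy of the chloro member, -45.3 kcal/mol as that of the fluoro member: the fluoro member is lower in reaction energy by 6.8 kcal/mol.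

The difference, the fluoro member's reaction energy less the chloro member's, is itself a reaction energy: that of a formal exchange, the fluoro member's reaction run forwards and the chloro member's run backwards.

Putting the conductor-like model of toluene in place of the gas phase shifts the chloro member's reaction energy by -0.1 kcal/mol and the fluoro member's by 0.0 kcal/mol; with its sign, the difference is -6.9 kcal/mol before and -6.8 kcal/mol after the change, 0.1 kcal/mol apart.

In this class, where 461 pairs of 357 reactions are counted, a reaction energy shifts by 0.2 kcal/mol in the median, a difference by 0.2 kcal/mol (sizes only); eight in ten differences change by 0.4 kcal/mol at most; for the 393 pairs that can be ranked in the gas phase, the ranking in the conductor-like model of toluene is the same in 387, reversed in none and too close to call in 6; this pair was itself counted.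

If a further pair from the class is to be judged, the difference in the gas phase is kept as the estimate in the conductor-like model of toluene, with 0.4 kcal/mol either way covering eight cases out of ten; of the 393 ranked pairs the ranking survives in 387; here the difference is no steadier than a single reaction energy, whose median shift is 0.2 kcal/mol against 0.2 kcal/mol; agreement between the two settings is counted; the accuracy of the continuum model is a separate matter.

Held against that rule, this pair's difference changes by 0.1 kcal/mol, within the rule's 0.4 kcal/mol; the ranking is the same both times: the fluoro member lies lower in the gas phase and in the conductor-like model of toluene.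

How often such an estimate holds was counted on some computed cases of the class; for further cases it may hold less often.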